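`CC(=O)[C@@H:6]1[O:9][CH:3]=[C:4]1C>>CC(=O)/[CH:6]=[C:4](\C)[CH:3]=[O:9]`

`CC(C)(C)[C@@H:6]1[C:4](C)=[CH:3][O:9]1>>CC(C)(C)/[CH:6]=[C:4](\C)[CH:3]=[O:9]`

Taken from left to right as drawn, the one reaction is a four-electron ring opening of a 2H-oxete and so is the other.

The single change between the two structures is the group on C6: an acetyl group in the acetyl member, a tert-butyl group in the tert-butyl member. On the left-hand side of each reaction stands a four-membered ring of O9, C3, C4 and C6, with a double bond between C3 and C4. On the right-hand side stands an open chain that ends in an aldehyde at C3. In both reactions the O9-C6 bond breaks, so the ring is gone; O9-C3 rises to a double bond, C4-C6 rises to a double bond, and C3-C4 drops to a single bond. The changed group sits directly on C6, an atom whose bonds change: on the left on a ring carbon bonded to O9, on the right on a carbon of the new C4-C6 double bond.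

Lower means more negative or less positive, and a lower member is named only where the two differ by more than 1.0 kcal/mol; a reaction energy is, for both members, the difference between the reactant and the product, each at its lowest located minimum, left-hand side subtracted from right-hand side; the structures of reactants and products were optimised once, at B3LYP-D3(BJ)/def2-SVP, and both levels use them; what is compared throughout is the electronic reaction energy in the gas phase. For the reaction energy at B3LYP/def2-SVP the calculation returns -29.5 kcal/mol for the acetyl member and -21.4 kcal/mol for the tert-butyl member, so that the acetyl member lies 8.1 kcal/mol lower. At B3LYP-D3(BJ)/def2-SVP, -29.7 kcal/mol is computed as the reaction energy of the acetyl member, -21.5 kcal/mol as that of the tert-butyl member, so that the acetyl member lies 8.2 kcal/mol lower. On paper, the tert-butyl member's reaction forwards and the acetyl member's backwards add up to an exchange, whose energy is the tert-butyl member's reaction energy less the acetyl member's. As the level changes, the acetyl member's reaction energy shifts by -0.2 kcal/mol, the tert-butyl member's by -0.1 kcal/mol; the difference was +8.1 kcal/mol and becomes +8.2 kcal/mol: a change of 0.1 kcal/mol. For this class the count runs over 368 pairs, which draw on 264 reactions: signs aside, the median is 0.6 kcal/mol for a reaction energy's shift and 0.3 kcal/mol for a difference's change, and 0.6 kcal/mol bounds the change in eight pairs out of ten; a lower member is named at B3LYP/def2-SVP in 310 pairs; at B3LYP-D3(BJ)/def2-SVP that member stays lower in 297, gives way in none, and the call is too close in 13; that count includes this pair. Given a further pair from this class, the difference at B3LYP/def2-SVP serves as the estimate at B3LYP-D3(BJ)/def2-SVP, to within 0.6 kcal/mol eight times out of ten; in 297 of the 310 ranked pairs the lower member stays the same; one reaction energy alone shifts by 0.6 kcal/mol in the median, at least double the 0.3 kcal/mol of a difference; the accuracy of either level is not what these counts test. In this pair the difference changes by 0.1 kcal/mol, within the rule's 0.6 kcal/mol; the ranking is the same both times: the acetyl member lies lower at B3LYP/def2-SVP and at B3LYP-D3(BJ)/def2-SVP.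

How often such an estimate holds was counted on some computed cases of the class; for further cases it may hold less often.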